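Note to self: start at the reactant end of the path, where every bond is still as drawn and the two molecules are separate: `C/[CH:3]=[N+:7](/C)[O-:6].CS(=O)(=O)/[N:1]=[CH:2]/C>>CS(=O)(=O)[N:1]1[C@@H:3](C)[N:7](C)[O:6][C@@H:2]1C`. As drawn, from left to right, this step is a 1,3-dipolar cycloaddition of a nitrone to an imine.

The nitrone is `C/[CH:3]=[N+:7](/C)[O-:6]`. Its reacting atoms run C3, N7, O6. C3 is double-bonded to N7, and N7 is single-bonded to O6. N7 has a formal plus charge and O6 a formal minus charge. C3 carries a methyl group and one hydrogen, N7 carries a methyl group, and O6 has no substituent at all. The two methyl groups are trans across the C3-N7 double bond.

The imine is `CS(=O)(=O)/[N:1]=[CH:2]/C`. N1 is double-bonded to C2. C2 carries a methyl group and one hydrogen. N1 carries a methylsulfonyl group, attached through sulfur, and that sulfur has two oxo oxygens and its own methyl group. The sulfonyl group and the methyl group on C2 are trans across the N1-C2 double bond.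

Now the connections, and I should keep the direction straight: the imine nitrogen goes to the nitrone carbon, and the imine carbon goes to the nitrone oxygen. The new bond C3-N1 forms, and the new bond O6-C2 forms. Those are the two bonds that form, and none breaks. C3-N7 drops to a single bond, and N1-C2 drops to a single bond. As drawn, N7 and O6 stay bonded to each other.

The product is `CS(=O)(=O)[N:1]1[C@@H:3](C)[N:7](C)[O:6][C@@H:2]1C`, a five-membered ring of N1, C3, N7, O6 and C2. The formal charges of the nitrone are gone in it. N1 now has a carbon on each side, C2 and C3, and it keeps the methylsulfonyl group. N7 keeps its methyl group and sits between C3 and O6. C2 now has four different substituents: hydrogen, methyl, N1 and O6. C3 also has four: hydrogen, methyl, N1 and N7. Both are drawn with a defined configuration. The saddle point on this path has the exo shape.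

Energies are electronic, at B3LYP-D3(BJ)/def2-SVP in the gas phase, counted from the complex of the two partners; how far a bond has come means the share made of its change in Wiberg bond order between the path's two ends. 18.5 kcal/mol is the barrier, -5.9 kcal/mol the reaction energy. At the saddle point C3-N1 measures 2.33 Å (bond order 0.26) and O6-C2 measures 1.66 Å (bond order 0.65). At the saddle point the two forming bonds have come 48% of their way on the mean; its class, 39 steps computed alike, has a median of 44%, with eight of ten from 39% to 47%: this step lies at the upper edge of that span, within a point of its end. Of these steps the half with a reaction energy of -12.6 kcal/mol or under has its saddle points at a median of 43%, the other half at 46%: in this class the bonds have come less far at the saddle points of the more downhill steps; this step is of the less downhill half. The 116 classes computed alike, cut in three by their median reaction energies: in the most downhill third (-107.7 kcal/mol to -31.9 kcal/mol) the classes' saddle points lie at a median of 27%, in the middle third at 40%, in the third at the uphill end (-6.0 kcal/mol to +37.8 kcal/mol) at 51%; this step's class, at -12.6 kcal/mol, is of the middle third; for related steps textbooks know this direction, the more downhill the earlier the saddle point, as the Hammond postulate. A next step of this step's class has 5 points to allow for around the class's median: eight of ten or more of its steps keep within that; less far the more downhill that next step is.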